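`C1C[CH:9]([CH:1]=[O:3])[CH2:5]1`

Study notes, one step of one aldehyde. The reactant is a ring of four carbons carrying a formyl group. That group hangs on C9: its carbon is C1, which has O3 double-bonded to it and H1 as its hydrogen. C5 is the ring neighbour of C9 and bears H5. The other two ring carbons carry no label and appear in none of the bond changes.

The reaction as drawn: `C1C[CH:9]([CH:1]=[O:3])[CH2:5]1>>C1C[CH:9]=[CH:5]1.[H][H].[O+:3]#[C-:1]`.

Reading across the arrow, H1-H5 forms, so the two hydrogens leave as dihydrogen. C1-H1, C5-H5 and C1-C9 break. That makes one bond formed and three broken. C9-C5 rises to a double bond, and the ring leaves as cyclobutene. C1 departs with O3 as carbon monoxide, drawn with a triple bond.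

Now the expectations from the structures alone. The forecaster reasoned that nothing in the molecule would assist the step. No polar group would stabilise a separation of charge, and no heteroatom on C5 would weaken C5-H5. The forecaster expected the barrier to fall among those of thermal fragmentations of unactivated aldehydes. For the sequence, the forecaster reasoned that C1-H1 would be the weaker of the two bonds to hydrogen. C5-H5 should be held more firmly. So C1-H1 should change first, and C5-H5 should lag until H1 had moved toward it. The forecaster argued that the step would be strongly uphill because three sigma bonds would go in exchange for a pi bond and H1-H5. The forecaster concluded that the transition state would lie late. The forecaster pictured a single saddle on a path in two stages. C1 would loosen its attachments, and then H5 would be plucked off C5.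

Two questions for the path: where does the transition state lie, and do the bonds change together or one after the other?

Conventions come next, so that I can trust these notes later. What follows is electronic energy at B3LYP-D3(BJ)/def2-SVP in the gas phase wherever nothing else is named, with each barrier counted from the minimum at the reactant end of the path. Same for the bonds: by bond order is meant the Wiberg bond order in the IAO basis.

Four bonds are worth tracking from here on: H1-H5, C1-H1, C5-H5 and C1-C9. Here is where the atoms stand near the start of the stretch. 3% into the stretch of the path in which the bonds change, the electronic energy at B3LYP-D3(BJ)/def2-SVP in the gas phase stands at 25.9 kcal/mol above the minimum at the reactant end of the path; H1-H5 is 1.80 Å long (bond order 0.01), C1-H1 is 1.13 Å long (0.89), C5-H5 is 1.11 Å long (0.93), C1-C9 is 1.84 Å long (0.83).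

The top of the climb is the next thing to locate. The transition state lies at 48% of the stretch of the path in which the bonds change. The calculation gives a barrier in electronic energy above the minimum at the reactant end of the path at B3LYP-D3(BJ)/def2-SVP in the gas phase that comes to 77.6 kcal/mol. Beside it stands a barrier in electronic energy above the minimum at the reactant end of the path at ωB97M-V/def2-TZVP//B3LYP-D3(BJ)/def2-SVP in the gas phase that comes to 80.8 kcal/mol. On the height of the climb, the blind forecast of 80.0 kcal/mol for the barrier in electronic energy above the minimum at the reactant end of the path at B3LYP-D3(BJ)/def2-SVP in the gas phase came out 2.4 kcal/mol too high.

What does the molecule look like up there? In the transition state five of the six named atoms form a ring, and a bond that changes lies outside it. Look again at the four tracked bonds at that point. 48% into the stretch of the path in which the bonds change, the electronic energy at B3LYP-D3(BJ)/def2-SVP in the gas phase stands at 77.6 kcal/mol above the minimum at the reactant end of the path; H1-H5 is 0.91 Å long (bond order 0.58), C1-H1 is 1.65 Å long (0.29), C5-H5 is 1.60 Å long (0.32), C1-C9 is 2.07 Å long (0.42). The blind forecast that the transition state would be late holds: judged by how far the bond changes have come, the transition state is late. C1-C9 and H1-H5 are about equally far along at the transition state.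

For the sequence, take C1-H1 and C5-H5. C1-H1 reaches half of its change at 40% of the stretch of the path in which the bonds change, and C5-H5 reaches half of its change at 40% of that stretch. The blind forecast that C1-H1 would change before C5-H5 along the path does not hold: along the path C1-H1 and C5-H5 change together. Then the remaining pair of the four. C1-C9 reaches half of its change at 42% of the stretch of the path in which the bonds change, and H1-H5 reaches half of its change at 44% of that stretch. As for the shape of the path, the blind forecast that the path would run in two stages does not hold: along the path the bonds change in one stage.

The last thing to look at is the far edge of the stretch, with the same four bonds and the energy there. 96% into the stretch of the path in which the bonds change, the electronic energy at B3LYP-D3(BJ)/def2-SVP in the gas phase stands at 60.8 kcal/mol above the minimum at the reactant end of the path; H1-H5 is 0.77 Å long (bond order 0.94), C1-H1 is 2.19 Å long (0.04), C5-H5 is 2.25 Å long (0.02), C1-C9 is 2.35 Å long (0.12). At 96% of that stretch the path is not yet at its end: the energy there lies 13.6 kcal/mol above the minimum at the product end of the path. The step as a whole has a reaction energy in electronic energy between the minima at the two ends of the path at B3LYP-D3(BJ)/def2-SVP in the gas phase that comes to 47.2 kcal/mol.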